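The question: how high is the barrier of the step `O=[C:5]=[CH:9]Br.CC(C)(C)OC[CH:6]=[O:4]>>CC(C)(C)OC[C@@H:6]1[C@@H:9](Br)[C:5](=O)[O:4]1`, and what does its transition state look like?

On seeing the structures the forecaster thought of a thermal cycloaddition of a ketene across the carbonyl group of an aldehyde. Here partner A is `O=[C:5]=[CH:9]Br`, which bears C5 and C9, and partner B is `CC(C)(C)OC[CH:6]=[O:4]`, which bears O4 and C6. In the same step C5-O4 forms and C9-C6 forms. C9-C5 drops to a single bond, and C6-O4 drops to a single bond. The product holds a ring of four atoms. The bromine stays on C9, and the tert-butoxymethyl group stays on C6.

The forecaster reasoned that the ketene would act as the electrophile and the carbonyl oxygen as the nucleophile. It expected a lone pair on O4 to meet an empty orbital on C5. The forecaster inferred one concerted but uneven event. C5-O4 was expected to be clearly advanced at the transition state, and C9-C6 was expected to be only beginning to form. The forecaster argued that the bromine should make C5 more electrophilic and that the barrier should ease in consequence. It thought the tert-butoxymethyl group would do little to the carbonyl electronically. The forecaster expected the barrier to be raised by the building of a ring of four atoms, and it expected a further rise from the poor nucleophilicity of an aldehyde carbonyl. The forecaster judged that the transition state would sit midway along the reaction coordinate, and so it called the transition state central.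

Now to the calculation. The path has a single stage, and its saddle point has a single imaginary frequency of 305i cm-1.

The first thing to settle is the height of that saddle point. What follows is electronic energy at ωB97M-V/def2-TZVP on geometries from B3LYP-D3(BJ)/def2-SVP in the gas phase wherever nothing else is named, with each barrier counted from the complex of the two partners. With the saddle point and the minima on both sides kept as optimised at B3LYP-D3(BJ)/def2-SVP, the barrier in electronic energy above the complex of the two partners in the gas phase comes to 21.5 kcal/mol at B3LYP-D3(BJ)/def2-SVP, 21.9 kcal/mol at B3LYP/6-31G(d), 22.2 kcal/mol at B3LYP-D3(BJ)/def2-TZVP, 24.1 kcal/mol at M06-2X/6-31G(d) and 24.4 kcal/mol at ωB97M-V/def2-TZVP. The blind forecast of 27.0 kcal/mol for the barrier in electronic energy above the complex of the two partners at ωB97M-V/def2-TZVP//B3LYP-D3(BJ)/def2-SVP in the gas phase came out 2.6 kcal/mol too high.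

Between the two ends of the step stands a reaction energy of -31.7 kcal/mol in electronic energy between the minima at the two ends of the path at ωB97M-V/def2-TZVP//B3LYP-D3(BJ)/def2-SVP in the gas phase.

What does the climb cost each partner? The electronic distortion energy of partner B at B3LYP-D3(BJ)/def2-SVP in the gas phase, 6.0 kcal/mol, is smaller than that of partner A, 23.3 kcal/mol. Against these costs stands an electronic interaction energy of -15.4 kcal/mol between the two distorted partners at the transition state at B3LYP-D3(BJ)/def2-SVP in the gas phase.

Next come the orbitals of the separate partners. Of the two possible pairings, the gap from the HOMO of partner B to the LUMO of partner A at B3LYP-D3(BJ)/def2-SVP, 4.4 eV, is smaller than the gap from the HOMO of partner A to the LUMO of partner B at B3LYP-D3(BJ)/def2-SVP, 5.7 eV.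

Does charge pass between the partners on the way up? By bond order is meant the Wiberg bond order in the IAO basis, by charge the IAO charge, at B3LYP-D3(BJ)/def2-SVP. Partner A has taken up 0.14 e of charge at the transition state, and partner B has given up 0.14 e of charge at the transition state.

The geometry comes next, starting from the product minimum, which carries C9-C6 at 1.54 Å at the product end of the path and C5-O4 at 1.37 Å. The optimised saddle point has C9-C6 at 2.42 Å at the transition state. The forecast of 2.25 Å for C9-C6 came out 0.17 Å too short. The same structure has C5-O4 at 1.64 Å. The forecast of 1.85 Å for C5-O4 came out 0.21 Å too long.

The motion across the saddle point can be divided up as well: C9-C6 makes up 30% of the stretching of the two forming bonds in the imaginary mode, and C5-O4 makes up 70% of the stretching of the two forming bonds in the imaginary mode.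

How far have the bonds come at the top of the climb? The bond order of C9-C6 at the transition state, 0.29, is smaller than that of C5-O4, 0.57. Of the two drawn double bonds, the saddle point keeps a bond order of 1.34 for C9-C5 at the transition state and a bond order of 1.41 for C6-O4. C9-C6 has made 29% of its change in bond order, and C5-O4 has made 53% of its change in bond order. On the two bonds jointly, the two forming bonds have made 41% of their change in bond order on average.

Finally, the look of the transition state: the blind forecast that the transition state would be central holds: this is a central transition state.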